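`CC/[CH:9]=[CH:8]/[C:6](C)=[CH2:1].N#C[C:5]#[CH:3]>>CC[C@@H:9]1[CH:8]=[C:6](C)[CH2:1][C:5](C#N)=[CH:3]1`

`CC(=O)O/[CH:9]=[CH:8]/[C:6](C)=[CH2:1].N#C[C:5]#[CH:3]>>CC(=O)O[C@H:9]1[CH:8]=[C:6](C)[CH2:1][C:5](C#N)=[CH:3]1`

The two reactions shown share their class: either one, taken from left to right as drawn, is a Diels-Alder reaction with an alkyne as the dienophile.

The ethyl member and the acetoxy member share their alkyne, whose C5 carries the cyano group and whose C3 carries a hydrogen. They also share the four-carbon diene chain C1, C6, C8, C9, with a methyl group on C6 and a methylene end at C1. On the left-hand side of each reaction stand these two separate molecules; on the right-hand side stands one molecule, a six-membered ring made of C1, C6, C8, C9, C3 and C5. Two bonds are new on the right: C1-C5 forms and C9-C3 forms. The double bonds C1-C6 and C8-C9 are gone, and each drops to a single bond. C6-C8 rises to a double bond. The triple bond C5-C3 is gone too, and a double bond stands between those atoms in the ring. The one changed group sits on C9: in the ethyl member it is an ethyl group, joined through carbon, and in the acetoxy member an acetoxy group, joined through its oxygen. On the left-hand side that group is on the end carbon of the diene; on the right-hand side it is on the ring carbon C9, directly on an atom of the new bond C9-C3.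

Right-hand side less left-hand side, taken between the separate, relaxed molecules of the two sides: that is either member's reaction energy; the level B3LYP-D3(BJ)/def2-SVP and the gas phase are common to the four reaction energies; a difference of 1.0 kcal/mol or less is too close to call; above that, the lower reaction energy is the more negative or less positive one; the four numbers rest on the structures optimised at B3LYP-D3(BJ)/def2-SVP, on which the harmonic frequencies are computed at the same level; each free energy is that of ideal gases at 1 atm and 298.15 K; both reactions join two molecules into one; the entropy lost with the free motion of two molecules enters only the free energy, with a plus sign.

In electronic energy the ethyl member shows a reaction energy of -67.7 kcal/mol, the acetoxy member one of -66.0 kcal/mol; the ethyl member's reaction energy is the lower of the two, by 1.7 kcal/mol.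

For the reaction energy in free energy the calculation returns -51.2 kcal/mol for the ethyl member and -49.6 kcal/mol for the acetoxy member, so that the ethyl member lies 1.6 kcal/mol lower.

Run the acetoxy member's reaction forwards and the ethyl member's backwards, on paper: the energy of that exchange is the acetoxy member's reaction energy less the ethyl member's.

From electronic energy to free energy, +16.5 kcal/mol is the shift of the ethyl member's reaction energy and +16.4 kcal/mol that of the acetoxy member's: the difference goes from +1.7 kcal/mol to +1.6 kcal/mol, a change of 0.1 kcal/mol.

From 89 reactions of this class 67 pairs were formed and counted: by size, reaction energies shift by 16.5 kcal/mol in the median and differences change by 0.4 kcal/mol; eight in ten differences change by no more than 0.6 kcal/mol; ranking is possible in electronic energy for 53 pairs: in free energy the ranking comes out the same in 51, opposite in none, too close to call in 2; this pair was itself counted.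

For one more pair from the class, carry the difference in electronic energy over unchanged; eight times out of ten the difference in free energy lies within 0.6 kcal/mol of that; the ranking is kept in 51 of 53 ranked pairs; one reaction energy alone shifts by 16.5 kcal/mol in the median, at least double the 0.4 kcal/mol of a difference; the accuracy of the harmonic treatment is not what these counts test.

The rule, applied to this pair, misses by 0.1 kcal/mol, within the 0.6 kcal/mol allowed; the ranking is the same both times: the ethyl member lies lower in electronic energy and in free energy.

How often such an estimate holds was counted on some computed cases of the class; for further cases it may hold less often.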